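Notes to self on this pair. Read the drawing: `Cl[C:5]([CH:4]=[CH2:8])=[CH2:1].C/[N:9]=[CH:6]/c1ccncc1>>C[N:9]1[CH2:1][C:5](Cl)=[CH:4][CH2:8][C@H:6]1c1ccncc1`. The diene `[CH2:8]=[CH:4][C:5](=[CH2:1])Cl` has chlorine on C5, and its two ends are C1 and C8. The imine `C/[N:9]=[CH:6]/c1ccncc1` has a methyl group on N9 and the 4-pyridyl group on C6. The second member trades that group for the 1,3-dioxolan-2-yl group, giving the imine `C/[N:9]=[CH:6]/C1OCCO1`; the diene and the methyl group stay put. The change sits directly on a reacting atom: C8-C6 forms at C6, and C1-N9 forms in the same step, closing a ring of six atoms.

The forecaster reasoned that the planar 4-pyridyl ring would conjugate with the imine and lower its empty orbital. It expected C6 to become more electrophilic toward C8. The forecaster judged that the 1,3-dioxolan-2-yl group would withdraw only inductively and do little for C6. The forecaster concluded that the 4-pyridyl member would have the lower barrier and guessed a size for the gap.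

Energies from here on: the setting, unless another is named: electronic energy, ωB97M-V/def2-TZVP//B3LYP-D3(BJ)/def2-SVP, the gas phase, with a barrier measured from the separated molecules. The blind forecast that the 4-pyridyl member would have the lower barrier does not hold: the barrier in electronic energy above the separated molecules at ωB97M-V/def2-TZVP//B3LYP-D3(BJ)/def2-SVP in the gas phase for the 1,3-dioxolan-2-yl member, 20.8 kcal/mol, is lower than that for the 4-pyridyl member, 21.9 kcal/mol. As for the size of the gap, the blind forecast of 3.0 kcal/mol for the gap by which the 4-pyridyl member would lie below the other, both barriers taken in electronic energy above the separated molecules at ωB97M-V/def2-TZVP//B3LYP-D3(BJ)/def2-SVP in the gas phase, came out 4.1 kcal/mol too large. Member against member, the barrier in electronic energy above the separated molecules at ωB97M-V/def2-TZVP//B3LYP-D3(BJ)/def2-SVP in the gas phase of the 4-pyridyl member lies 1.1 kcal/mol above that of the 1,3-dioxolan-2-yl member.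

Now the two transition states. In each member the reacting atoms form a ring of six atoms, exo. C8-C6 forms on the carbon that carries the varied group, and it is the bond to look at next. C8-C6 at the transition state of the 1,3-dioxolan-2-yl member, 2.30 Å, is shorter than that bond at the transition state of the 4-pyridyl member, 2.74 Å. Over at the nitrogen, C1-N9 at the transition state of the 1,3-dioxolan-2-yl member, 2.03 Å, is longer than that bond at the transition state of the 4-pyridyl member, 1.85 Å.

A note on the scale: the bond orders are of Wiberg's kind, in the IAO basis, at B3LYP-D3(BJ)/def2-SVP. On that scale, the mean share of their change in bond order that the two forming bonds have made at the transition state of the 1,3-dioxolan-2-yl member, 38%, and that at the transition state of the 4-pyridyl member, 35%, are about the same. Looking at how evenly the two bonds change, the synchronicity at the transition state of the 1,3-dioxolan-2-yl member, 0.86, is larger than that at the transition state of the 4-pyridyl member, 0.48. Within the 4-pyridyl member, at the transition state of the 4-pyridyl member, C8-C6 is less advanced than C1-N9. Along the path, the transition state is early in both members. At the product end of the step, the reaction energy in electronic energy between the separate, relaxed molecules of the two sides at ωB97M-V/def2-TZVP//B3LYP-D3(BJ)/def2-SVP in the gas phase for the 4-pyridyl member, -33.6 kcal/mol, is higher than that for the 1,3-dioxolan-2-yl member, -36.9 kcal/mol.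

Does the C1-N9 distance at the transition state go along with the barrier in this pair?

In this pair the lower barrier in electronic energy above the separated molecules at ωB97M-V/def2-TZVP//B3LYP-D3(BJ)/def2-SVP in the gas phase goes with the longer C1-N9 distance at the transition state.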